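`COC(=O)[C:7]([C:6](C(C)=O)=[CH2:9])=[N+:3]=[N-:8]`

The bonds to watch are C9-N8, C6-C7 and C9-C6, all read off the drawing `COC(=O)[C:7]([C:6](C(C)=O)=[CH2:9])=[N+:3]=[N-:8]>>COC(=O)[C:7]1=[C:6](C(C)=O)[CH2:9][N:8]=[N:3]1`. The step drawn here, read from left to right, is a 1,5-electrocyclisation of a vinyldiazo compound to a 3H-pyrazole. On the left sits an open-chain diazo compound. C7 is the diazo carbon: it carries the methyl ester, is double-bonded to N3, and is joined to C6 by a single bond. N3 holds the formal plus charge, and N8, the terminal nitrogen, holds the formal minus charge. C6 carries the acetyl group and is double-bonded to C9, a terminal methylene. On the right sits a neutral five-membered ring made of C7, C6, C9, N8 and N3, with no formal charges left. C9-N8 forms, and it is the one new bond; as drawn, no bond is broken outright. C9-C6 drops to a single bond, and C6-C7 rises to a double bond. The link from the diazo carbon to its inner nitrogen, double on the left, is single on the right. C9 is now a saturated ring carbon bearing two hydrogens. The methyl ester on C7 and the acetyl group on C6 stand at the two ends of the ring's carbon-carbon double bond. A reaction energy is the difference between the reactant and the product, each at its lowest located minimum; the comparison is of electronic energies in the gas phase; only the level of the energy changes: the geometries are those of B3LYP-D3(BJ)/def2-SVP. This step's reaction energy reads -1.3 kcal/mol at M06-2X/def2-TZVP and -5.7 kcal/mol at ωB97M-V/def2-TZVP; the shift is -4.4 kcal/mol. For this class (97 counted steps), the median shift is -3.8 kcal/mol, with eight of ten between -4.5 kcal/mol and -3.5 kcal/mol; this step, one of those counted, lies inside that span. As to a further step of the class, take 3.8 kcal/mol off the value at M06-2X/def2-TZVP, and the result estimates its reaction energy at ωB97M-V/def2-TZVP, give or take 0.7 kcal/mol (how far the span above reaches from its median); the margin is on the shift between the two levels alone, not on how accurate either level is. Worked on this step, -1.3 kcal/mol less 3.8 kcal/mol makes -5.1 kcal/mol, where ωB97M-V/def2-TZVP gives -5.7 kcal/mol; 0.6 kcal/mol apart, inside the margin.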